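Notes to self on the ring-opening addition `N[CH:4]=[O:6].C1C[CH2:7][CH2:5][NH:9]1>>N[CH:4]([OH:6])[CH2:7]CC[N:9]=[CH2:5]`. What the forecaster could see: the two reactants `NC=O` and `C1CCNC1`, the single product `C=NCCCC(N)O`, the list of bonds that change, and the level and medium. What it could not see: any number of the calculation, whether a length, a bond order or an energy.

Reading the structures myself. The amine is a saturated ring of five atoms, with H9 on N9 and with C5 between N9 and C7. In the product C4-C7 forms and O6-H9 forms, while C7-C5 breaks and N9-H9 breaks. C5-N9 rises to a double bond and C4-O6 drops to a single bond. The six reacting atoms H9, O6, C4, C7, C5 and N9 make up one ring at the transition state.

Now the forecast. The forecaster reasoned that cutting a saturated carbon-carbon bond of the ring would be very costly, on the mistaken premise that there was nothing to stabilise a radical or a charge (the lone pair of N9 can in fact stabilise a radical or a positive charge on C5). It reasoned that the amino group on the carbonyl carbon would make that carbon a reluctant taker of the alkyl end. It also expected an awkward, puckered cyclic arrangement, and so a very high barrier. The forecaster thought that the product would lie above the reactants, since a strong carbonyl pi bond and a ring bond would be traded for a weaker imine pi bond and a hemiaminal. From that the forecaster inferred that the transition state should look like the product. The breaking carbon-carbon bond was expected to be strongly stretched. The bond from nitrogen to hydrogen was expected to be clearly elongated as well.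

Then the calculation, geometry first. The saddle point shows 2.15 Å for C4-C7 and 1.67 Å for O6-H9 and 2.53 Å for C7-C5 and 1.05 Å for N9-H9 at the transition state. A note on definitions before the next numbers: bond orders are Wiberg bond orders in the IAO basis and charges are IAO charges, at B3LYP-D3(BJ)/def2-SVP on the data set's geometries. On the two breaking bonds: C7-C5 stands at 77% of its change in bond order at the transition state, and N9-H9 stands at 21% of its change in bond order. On the two forming bonds: C4-C7 stands at 48% of its change in bond order, and O6-H9 stands at 17% of its change in bond order. Over the set, the four forming and breaking bonds have made 41% of their change in bond order on average. The calculation also gives a synchronicity of 0.65 at the transition state. The charges it finds at the two ends of the cut bond are a charge of -0.43 e on C7 at the transition state and a charge of -0.06 e on C5.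

Now the energies, with the convention noted once: what follows is electronic energy at B3LYP-D3/TZVP in the gas phase wherever nothing else is named, with each barrier counted from the separate reactants, each as the data set optimised it on its own. Bond orders and charges are ours, at B3LYP-D3(BJ)/def2-SVP on the geometries of the RGD1 data set; the energies are that set's own, at B3LYP-D3/TZVP; the set assigned the saddle point to this reaction with a trained classifier, and it reports no path followed from it at a DFT level. For the forward direction the calculation gives a barrier of 70.5 kcal/mol in electronic energy at B3LYP-D3/TZVP in the gas phase (above the separate reactants, each as the data set optimised it on its own). Between the two sides it gives an 8.7 kcal/mol reaction energy in electronic energy at B3LYP-D3/TZVP in the gas phase (between the molecules of the two sides, each as the data set optimised it on its own). For the way back it gives a reverse barrier of 61.8 kcal/mol in electronic energy at B3LYP-D3/TZVP in the gas phase (above the product as the data set optimised it on its own).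

Verdicts, item by item. On the barrier: the blind forecast of 75.0 kcal/mol for the barrier in electronic energy at B3LYP-D3/TZVP in the gas phase (above the separate reactants, each as the data set optimised it on its own) was 4.5 kcal/mol too high. On the position of the saddle point: the blind forecast that the transition state would be late does not hold: the saddle point is central. On the carbon-carbon bond of the ring: the blind forecast of 2.25 Å for C7-C5 at the transition state was 0.28 Å too short. On the bond from nitrogen to hydrogen: the forecast of 1.30 Å for N9-H9 was 0.25 Å too long.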